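`C=[C:5]([N:6]=[C:2]=O)[CH:8](C)O`

Bond C8-C2 has to form and bond C8-C5 has to break in `C=[C:5]([N:6]=[C:2]=O)[CH:8](C)O>>C=[C:5]=[N:6][C:2](=O)[CH:8](C)O`. Its class: steps of two public data sets, computed anew, in which bonds between the same elements form, break and change their order in the same pattern.

The reactant `C=[C:5]([N:6]=[C:2]=O)[CH:8](C)O` is an open-chain molecule built around C5. This carbon has three partners: a terminal methylene group, joined by a double bond; N6 of an isocyanate group, joined by a single bond; and C8, also joined by a single bond. The isocyanate group runs from C5 through N6 to C2, with N6 double-bonded to C2 and C2 double-bonded to an unlabelled oxygen atom. C8 is the carbinol carbon of a secondary alcohol: besides its bond to C5 it carries a hydrogen atom, a methyl group and a hydroxyl group. No bond changes at the methyl group or the hydroxyl group, and no hydrogen atom is transferred. C2 and C8 have no bond between them in the reactant; the chain C8, C5, N6, C2 links them. The step carries C8 from one end of that chain to the other: C8-C5 breaks and C8-C2 forms, while C8 keeps its hydrogen atom, methyl group and hydroxyl group. In the same step C5-N6 rises to a double bond and N6-C2 drops to a single bond. At the saddle point the reacting atoms C5, N6, C2 and C8 form a ring of four atoms. The product `C=[C:5]=[N:6][C:2](=O)[CH:8](C)O` is an acyl ketenimine: C5 now stands between two double bonds, to the methylene carbon and to N6, and C2 is a carbonyl carbon bearing N6 and C8.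

On geometries from B3LYP-D3(BJ)/def2-SVP throughout: electronic energies in the gas phase, with barriers from the minimum at the reactant end of the path. This step's barrier is 94.8 kcal/mol at B3LYP/def2-SVP and 94.4 kcal/mol at B3LYP-D3(BJ)/def2-SVP: it moves by -0.4 kcal/mol. For that change the class's median is -0.6 kcal/mol over 135 steps computed alike; eight of ten lie between -1.4 kcal/mol and +0.3 kcal/mol; this step lies inside that span. What to allow for on a next step of this class computed alike: 0.9 kcal/mol around the barrier at B3LYP/def2-SVP with the class's median added, as in eight of ten or more of these steps. For this step the sum is 94.2 kcal/mol and the barrier at B3LYP-D3(BJ)/def2-SVP 94.4 kcal/mol: 0.2 kcal/mol apart, within the allowance; with nothing added the two barriers lie 0.4 kcal/mol apart; this step is itself among the 135 steps counted.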